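What does a trifluoromethoxy group on the migrating ring do to the barrier when an aryl group shifts from oxygen to nitrogen in an imidate?

The parent is `C/[N:8]=[C:6](\C)[O:1][c:7]1ccccc1`. N8 carries a methyl group, C6 carries a second methyl group, and O1 links C6 to the ring carbon C7. C7-N8 forms and C7-O1 breaks. C6-N8 drops to a single bond and O1-C6 rises to a double bond. The hydrogen member has a bare ring. The trifluoromethoxy member, `C/[N:8]=[C:6](\C)[O:1][c:7]1ccc(OC(F)(F)F)cc1`, carries its group on the ring carbon para to C7. This group sits on no reacting atom and next to none; it stands across the ring from C7.

From these structures the forecaster pictured nitrogen pushing into the ring at C7 as the oxygen pulled away. Negative charge would then collect on the ring, also at the para position. The forecaster judged the trifluoromethoxy group a net electron acceptor, with weak donation and a substantial inductive pull. Such a group should stabilise the charge at the transition state and should lower the barrier relative to the hydrogen case. The forecaster expected a moderate effect, with the trifluoromethoxy member having the lower barrier.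

What follows is electronic energy at ωB97M-V/def2-TZVP on geometries from B3LYP-D3(BJ)/def2-SVP in the gas phase wherever nothing else is named, with each barrier counted from the reactant at its lowest located minimum. The blind forecast that the trifluoromethoxy member would have the lower barrier holds: the barrier in electronic energy above the reactant at its lowest located minimum at ωB97M-V/def2-TZVP//B3LYP-D3(BJ)/def2-SVP in the gas phase for the hydrogen member, 41.1 kcal/mol, is higher than that for the trifluoromethoxy member, 40.0 kcal/mol. As to the size of the effect, the blind forecast of 2.0 kcal/mol for the gap by which the trifluoromethoxy member would lie below the other, both barriers taken in electronic energy above the reactant at its lowest located minimum at ωB97M-V/def2-TZVP//B3LYP-D3(BJ)/def2-SVP in the gas phase, came out 0.9 kcal/mol too large, which counts as a hit. In the calculation, the barrier in electronic energy above the reactant at its lowest located minimum at ωB97M-V/def2-TZVP//B3LYP-D3(BJ)/def2-SVP in the gas phase of the trifluoromethoxy member lies 1.1 kcal/mol below that of the hydrogen member.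

Now the transition state of each member. The substituted ring is the ring that holds C7, and the bonds to ask about are C7-N8 and C7-O1. The bond orders are of Wiberg's kind, in the IAO basis, at B3LYP-D3(BJ)/def2-SVP. The two members are about the same in the C7-N8 distance, the C7-O1 distance, the mean share of their change in bond order that the two forming and breaking bonds have made and the synchronicity, all at the transition state. On the position of the saddle point along the path, the transition state is central in both members.

The step ends at `CC(=O)N(C)c1ccccc1` for the hydrogen member and at `CC(=O)N(C)c1ccc(OC(F)(F)F)cc1` for the trifluoromethoxy member. On the energy of the whole step, the reaction energy in electronic energy between the separate, relaxed molecules of the two sides at ωB97M-V/def2-TZVP//B3LYP-D3(BJ)/def2-SVP in the gas phase for the hydrogen member, -20.1 kcal/mol, is lower than that for the trifluoromethoxy member, -18.8 kcal/mol. A second pair of barriers closes the answer: the barrier in electronic energy above the reactant at its lowest located minimum at B3LYP-D3(BJ)/def2-SVP in the gas phase for the hydrogen member, 40.8 kcal/mol, is higher than that for the trifluoromethoxy member, 39.7 kcal/mol.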